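Two molecules meet on the left of this step: `c1cc([C@H]2[C@H]3C(/C(C[N:5](C)C3)=C/c3ccccc3)=NN2CCC)ccc1.C=C[CH2:7][Br:2]>>C=C[CH2:7][N@+:5]1(C)C/C(=C\c2ccccc2)C2=NN(CCC)[C@@H](c3ccccc3)[C@@H]2C1.[Br-:2]`. N5 is a ring nitrogen in a six-membered ring, and it carries a methyl group and two ring methylene carbons, so three carbon neighbours surround it. C7 is a methylene carbon with a vinyl group on one side and Br2 on the other.

The drawing shows a displacement of halide from an alkyl halide by a tertiary amine.

Between the two sides, N5-C7 forms and C7-Br2 breaks. In the product N5 has four carbon neighbours and a positive formal charge, and bromide stands as the second product, with a negative charge.

How high is the barrier of this step, and what exactly does that number refer to? Does it change with the kind of energy quoted? Does it change with the zero of the count?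

Here, the zero is the isolated molecules, in gas-phase electronic energy, unless said otherwise. Both geometries and energies are those of OrbMol v2, which is a neural network potential. This step has a 19.1 kcal/mol barrier above the isolated molecules, in electronic energy. The barrier is that of one initial conformer.

What becomes of this figure when the bare electronic energy gives way to free energy? The treatment of low modes after Grimme places each vibration's entropy between that of a harmonic oscillator and that of a free rotor, the softer vibrations closer to the rotor, while zero-point energy and enthalpy stay harmonic. On the scale of free energy (298 K and 1 atm, Grimme's treatment of low modes), the barrier from the separate molecules is 14.7 kcal/mol above its value in electronic energy. The step then shows a 33.8 kcal/mol barrier above the isolated molecules, in free energy.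

Which zero does the count use? Two partners offer two of them: the separate molecules, and the minimum that the two form with each other on the reactant side. The same saddle point also carries a 27.9 kcal/mol barrier above the complex of both partners, in electronic energy. Counting from the complex of the two partners instead of the isolated molecules puts 8.8 kcal/mol on the electronic barrier. The free-energy counterpart is a 29.3 kcal/mol barrier above the two partners' complex, in free energy. The potential imitates ωB97M-V/def2-TZVPD.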